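The diene `[CH2:8]=[CH:5][C:6](=[CH2:9])Cl` carries a chlorine on C6, an inner carbon; its two ends, C8 and C9, are unsubstituted methylene carbons. In the second reactant, `O=C1C=CC(=O)[C:3](F)=[CH:1]1`, the reacting double bond C3-C1 lies between the two carbonyl carbons of a six-membered ring, C3 bears a fluorine and C1 a hydrogen. Two bonds form, C8-C3 and C9-C1. C8-C5 drops to a single bond, C6-C9 drops to a single bond, C3-C1 drops to a single bond, and C5-C6 rises to a double bond. The reacting atoms form a ring of six atoms at the endo transition state, and in the product `O=C1C=CC(=O)[C@:3]2(F)[CH2:8][CH:5]=[C:6](Cl)[CH2:9][C@H:1]12` the carbon C3 has four substituents other than hydrogen.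

The forecaster reasoned that the two carbonyl groups pull electron density from C1 and C3, so that the diene should attack readily. It reasoned that chlorine withdraws and donates at once, which should leave the diene close to its unsubstituted parent in reactivity. The forecaster thought that the fluorine-bearing C3 would be costly to pyramidalize. Weighing these, it expected a barrier somewhat above that of the simplest quinone cycloaddition. For the reaction energy the forecaster argued that two pi bonds are traded for two sigma bonds, so the step should release much energy. It expected the lost conjugation of the fluorinated alkene and the new quaternary carbon to trim that gain.

As a convention, energies are given in electronic energy at ωB97M-V/def2-TZVP//B3LYP-D3(BJ)/def2-SVP in the gas phase, unless something else is named, and a barrier is counted from the separated molecules. The calculation finds a barrier of 15.9 kcal/mol in electronic energy above the separated molecules at ωB97M-V/def2-TZVP//B3LYP-D3(BJ)/def2-SVP in the gas phase. On the height of the saddle point, the blind forecast of 17.0 kcal/mol for the barrier in electronic energy above the separated molecules at ωB97M-V/def2-TZVP//B3LYP-D3(BJ)/def2-SVP in the gas phase was 1.1 kcal/mol too high, which counts as a hit. The product side comes out with a -46.7 kcal/mol reaction energy in electronic energy between the separate, relaxed molecules of the two sides at ωB97M-V/def2-TZVP//B3LYP-D3(BJ)/def2-SVP in the gas phase. The blind forecast of -34.0 kcal/mol for the reaction energy in electronic energy between the separate, relaxed molecules of the two sides at ωB97M-V/def2-TZVP//B3LYP-D3(BJ)/def2-SVP in the gas phase was 12.7 kcal/mol too high.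

The same saddle point can be quoted in other kinds of energy. As the vibrational ground level is included, going from electronic energy to electronic energy with zero-point energy at B3LYP-D3(BJ)/def2-SVP in the gas phase raises the barrier, counted from the separated molecules, by 1.4 kcal/mol. The enthalpy of activation is the difference in enthalpy between the transition state and the reactants, that is, the electronic energy difference with zero-point and thermal terms added. For this step, going from electronic energy to enthalpy at B3LYP-D3(BJ)/def2-SVP in the gas phase moves the barrier, counted from the separated molecules, by 0.7 kcal/mol, which counts as about the same. The harmonic treatment yields a barrier of 31.1 kcal/mol in free energy (harmonic, 1 atm) above the separated molecules at ωB97M-V/def2-TZVP//B3LYP-D3(BJ)/def2-SVP in the gas phase. With the other handling of low modes the result is a barrier of 31.6 kcal/mol in free energy (low modes after Grimme, 1 atm) above the separated molecules at ωB97M-V/def2-TZVP//B3LYP-D3(BJ)/def2-SVP in the gas phase. Changing the standard state leaves a barrier of 29.7 kcal/mol in free energy (low modes after Grimme, 1 M) above the separated molecules at ωB97M-V/def2-TZVP//B3LYP-D3(BJ)/def2-SVP in the gas phase.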